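`O=[CH:7][CH2:1]O.C[C:6](N)=[O:3]`

Glycolaldehyde carries a formyl carbon, C7, next to a methylene carbon, C1, that bears a hydroxyl group, and acetamide carries a carbonyl carbon, C6, that bears a methyl group and an amino group beside its oxygen O3: `O=[CH:7][CH2:1]O.C[C:6](N)=[O:3]>>C[C@:6](N)([O:3][CH:7]=O)[CH2:1]O`. The steps classed with this one are steps that start from two molecules, taken from a public data set and computed anew; they share one pattern of bonds with it: a carbon-carbon bond forms, a carbon-oxygen bond forms, a carbon-carbon bond breaks and a carbon-oxygen double bond becomes a single bond. Of a structure only the changing bonds, and which of them have an atom in common, decide on membership; 10 non-hydrogen atoms is the largest member's size. Here the bond that breaks is C1-C7, the one link between the two carbons of glycolaldehyde. C1 takes its hydroxyl group and its two hydrogens to the amide carbon and forms the new bond C1-C6. C7, the carbon of the formyl group, forms the new bond C7-O3 to the amide oxygen. C6-O3 drops to a single bond. At the saddle point the reacting atoms C1, C6, O3 and C7 form a ring of four atoms, and each of the four changing bonds is an edge of that ring. The two molecules end as one, `C[C@@:6](N)([CH2:1]O)[O:3][CH:7]=O`, in which C6 is a new stereocentre bearing the methyl, amino and hydroxymethyl groups and O3, and O3 bears the formyl group as a formate ester. Gas phase, electronic energies, barriers from the separated molecules; the geometries come from B3LYP-D3(BJ)/def2-SVP. -6.3 kcal/mol: by so much this step's barrier moves from B3LYP/def2-SVP, 66.4 kcal/mol, to B3LYP-D3(BJ)/def2-SVP, 60.1 kcal/mol. The 73 steps of its class computed alike show -5.4 kcal/mol in the median for that change, eight of ten between -7.3 kcal/mol and -4.3 kcal/mol: this step lies inside that span. The barrier at B3LYP-D3(BJ)/def2-SVP of a next step computed alike is estimated by its barrier at B3LYP/def2-SVP with the class's median added, give or take 1.9 kcal/mol: of the steps counted, eight of ten or more bear that out. If nothing is added, this step's barrier at B3LYP/def2-SVP is 6.3 kcal/mol off the one at B3LYP-D3(BJ)/def2-SVP; with the median added the sum reads 61.0 kcal/mol and misses by 0.9 kcal/mol: within the allowance. This step is one of the 73 steps counted.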